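`CC(C)C[C@@:3]1(C)[CH:8]=[CH:9][CH2:6][S:2]1(=O)=O>>CC(C)C/[C:3](C)=[CH:8]/[CH:9]=[CH2:6].O=[S:2]=O`

`C[C@:3]1(c2ccccc2)[CH:8]=[CH:9][CH2:6][S:2]1(=O)=O>>C/[C:3](c1ccccc1)=[CH:8]\[CH:9]=[CH2:6].O=[S:2]=O`

Read from left to right, both reactions drawn here are of one class: each is a cheletropic loss of sulfur dioxide from a 3-sulfolene to a diene.

The isobutyl member and the phenyl member share one ring: five atoms, S2, C3, C8, C9 and C6, closed by the bonds from S2 to C3 and to C6. In each, S2 carries two oxygens, C8 and C9 are joined by the ring's double bond, C6 is a methylene carbon, and C3 bears a methyl group. The bond changes read alike for both. C3-S2 breaks and C6-S2 breaks. C3-C8 rises to a double bond, C9-C6 rises to a double bond, and C8-C9 drops to a single bond.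

The one change is the other group on C3. The isobutyl member has an isobutyl group there, attached through its methylene carbon; the phenyl member has a phenyl ring, attached through a ring carbon. This group therefore sits directly on a reacting atom, one of the two carbons that part from sulfur. C3 is a stereocentre in each ring as drawn and a double-bond carbon in each product. Each reaction gives sulfur dioxide and an open-chain diene, with C6 as its methylene end and the methyl group and the changed group on C3.

Every barrier below is an electronic energy in the gas phase; either member's barrier starts from the reactant at its lowest located minimum; at 1.0 kcal/mol or less a gap counts as too close to call; one set of geometries, from B3LYP-D3(BJ)/def2-SVP, serves both levels. At B3LYP-D3(BJ)/def2-SVP, the isobutyl member has a barrier of 22.5 kcal/mol and the phenyl member one of 17.6 kcal/mol; the phenyl member's is the lower by 4.9 kcal/mol. For the isobutyl member the barrier at ωB97M-V/def2-TZVP is 36.0 kcal/mol, for the phenyl member it is 32.1 kcal/mol; between the two lies a gap of 3.9 kcal/mol, the phenyl member being the lower. From B3LYP-D3(BJ)/def2-SVP to ωB97M-V/def2-TZVP the isobutyl member's barrier moves by +13.5 kcal/mol and the phenyl member's by +14.5 kcal/mol; the gap between the two, counted as the phenyl member's barrier less the isobutyl member's, changes from -4.9 kcal/mol to -3.9 kcal/mol, by 1.0 kcal/mol. With 397 pairs of 293 reactions of this class counted, a single barrier moves by a median of 13.9 kcal/mol, the gap of a pair by a median of 0.6 kcal/mol, signs left aside; eight of ten gaps keep within 1.1 kcal/mol; among the 225 pairs with a called gap at B3LYP-D3(BJ)/def2-SVP the order is the same at ωB97M-V/def2-TZVP for 188, the other way round for none and too close to call for 37; this pair is one of those counted. As for a further pair of this class, the gap at B3LYP-D3(BJ)/def2-SVP carries over to ωB97M-V/def2-TZVP as it is, within 1.1 kcal/mol in eight cases of ten; a barrier by itself moves by 13.9 kcal/mol in the median, at least twice as far as a gap (0.6 kcal/mol); how true either level is lies outside these numbers. With 1.0 kcal/mol, the move of this pair's gap lies within the 1.1 kcal/mol that eight of ten keep; the order of the two holds, with the phenyl member the lower at B3LYP-D3(BJ)/def2-SVP as at ωB97M-V/def2-TZVP.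

How often such an estimate holds was counted on some computed cases of the class; for further cases it may hold less often.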